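Notes to self on the loss of carbon monoxide from `C=C(C=O)CC(O)C(=C)C`. Start with what is drawn. With labels the reactant is `C=C(C)C(O)C[C:9](=C)[CH:4]=[O:3]`. The formyl group is C4, carrying H4 and doubly bonded to O3. C4 sits on C9, and C9 is one end of a terminal alkene: it holds a methylene end by a double bond and, by a single bond, the methylene group of the chain. Further along the chain come the carbon with the hydroxyl group and then the isopropenyl group. None of those distant groups touches the reacting atoms in the drawing.

The products are `[C-:4]#[O+:3]` and `C=[CH:9]CC(O)C(=C)C`. To get there, C9-H4 forms, C4-H4 breaks and C9-C4 breaks. The three atoms C9, C4 and H4 make up a ring of three atoms at the transition state, and H4 ends on the carbon that the formyl group leaves.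

What would one expect from the structures alone? The forecaster pictured a single saddle point with H4 bridging C4 and C9. It reasoned that a hydrogen shift across such an acute angle should cost a great deal of energy. The forecaster thought that the alkene on C9 would ease the cost somewhat as the carbon-carbon bond loosens. The hydroxyl group, the isopropenyl group and the chain were expected to be spectators. On sequence, the forecaster expected the cleavage of C4-H4 to come before the making of C9-H4, with the hydrogen moving toward C9 while the carbon-carbon bond would still be largely in place. The path should then run in two stages, hydrogen transfer and then separation of the fragments. The saddle point was expected to lie centrally between reactant and product.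

Now the calculation. Conventions, so I do not mix things up afterwards: barriers are counted from the minimum at the reactant end of the path; unless something else is named they are given in electronic energy, in the gas phase, at B3LYP-D3(BJ)/def2-SVP. Also, bond orders are Wiberg bond orders in the IAO basis and charges are IAO charges.

How high is the top of the path? The computed climb comes out as an 82.2 kcal/mol barrier in electronic energy above the minimum at the reactant end of the path at B3LYP-D3(BJ)/def2-SVP in the gas phase. A single-point check on the same geometry yields an 84.7 kcal/mol barrier in electronic energy above the minimum at the reactant end of the path at ωB97M-V/def2-TZVP//B3LYP-D3(BJ)/def2-SVP in the gas phase. On the height, the blind forecast of 72.0 kcal/mol for the barrier in electronic energy above the minimum at the reactant end of the path at B3LYP-D3(BJ)/def2-SVP in the gas phase came out 10.2 kcal/mol too low.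

Where on the path does that top sit? The transition state comes at 36% of the stretch of the path in which the bonds change. The blind forecast that the transition state would be central does not hold: judged by how far the bond changes have come, the transition state is early.

Next thing to look at is where H4 stands between its two carbons once the top has been passed, and what is left of the link from C9 to the departing carbonyl carbon. 49% into the stretch of the path in which the bonds change, the electronic energy at B3LYP-D3(BJ)/def2-SVP in the gas phase stands at 54.5 kcal/mol above the minimum at the reactant end of the path; C9-H4 is 1.26 Å long (bond order 0.55), C4-H4 is 1.33 Å long (0.33), C9-C4 is 2.27 Å long (0.29).

Which of the two bonds to hydrogen moves ahead of the other? Regarding that sequence: the blind forecast that C4-H4 would change before C9-H4 along the path stays open: the calculation does not settle it.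

And is there a separate phase in which the fragments part? The forecast that the path would run in two stages does not hold: along the path the bonds change in one stage.

Finally the product end, where the thing to check is the distance of carbon monoxide from the new alkene and from the hydrogen it gave up. 99% into the stretch of the path in which the bonds change, the electronic energy at B3LYP-D3(BJ)/def2-SVP in the gas phase stands at 16.4 kcal/mol above the minimum at the reactant end of the path; C9-H4 is 1.09 Å long (bond order 0.88), C4-H4 is 1.94 Å long (0.05), C9-C4 is 2.92 Å long (0.04).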